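`C/[N:9]=[C:1](\C1CC1)[N-:4][N+:5]#[C:6]c1ccc(Cl)cc1`

What has to be made, and what broken, among N9, C1, N4, N5 and C6 in `C/[N:9]=[C:1](\C1CC1)[N-:4][N+:5]#[C:6]c1ccc(Cl)cc1>>C[n:9]1[c:1](C2CC2)[n:4][n:5][c:6]1-c1ccc(Cl)cc1`?

The step drawn here, read from left to right, is a ring closure of an N-imidoyl nitrile imine to a 4H-1,2,4-triazole.

Which bond is made? C6-N9 is the one bond that forms, and no bond is drawn as breaking. The atoms already run as a chain from N9 through C1, N4 and N5 to C6, and the new bond joins its two ends.

What does the reactant carry at these atoms? N9 is an imine nitrogen: it bears a methyl group and is double-bonded to C1. C1 bears a cyclopropyl ring and is singly bonded to N4, which carries the formal negative charge. N5 carries the formal positive charge and is triply bonded to C6, and C6 bears a phenyl ring with a chlorine para to it.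

What becomes of the drawn multiple bonds? C1-N9 drops to a single bond, and N4-C1 rises to a double bond. C6-N5 goes from a triple bond to a double bond.

What is new in the product? The product has a five-membered ring and carries no formal charges. N9 bears its methyl group and is bonded to C1 and C6, and C6 bears the chlorophenyl ring and is bonded to N5 and N9.

Geometries from B3LYP-D3(BJ)/def2-SVP; on them electronic energies in the gas phase, barriers from the reactant at its lowest located minimum. The barrier of this step: 5.8 kcal/mol at B3LYP/def2-SVP; 4.3 kcal/mol at B3LYP-D3(BJ)/def2-SVP; the move, -1.5 kcal/mol. Computed alike, 65 steps of its class show a median move of -1.5 kcal/mol; eight of ten moves range from -1.7 kcal/mol to -1.1 kcal/mol: this step lies inside that span. For a next step of this class computed alike, add the class's median to its barrier at B3LYP/def2-SVP and allow 0.4 kcal/mol either way for the barrier at B3LYP-D3(BJ)/def2-SVP: eight of ten or more of the steps counted came within the allowance. Left as it stands, this step's 5.8 kcal/mol at B3LYP/def2-SVP lies 1.5 kcal/mol from its barrier at B3LYP-D3(BJ)/def2-SVP; once the median is added the distance is 0.0 kcal/mol (the sum: 4.3 kcal/mol): within the allowance. None of the 65 steps counted is this step.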